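What has to happen to the bonds in `[CH:2]#[N+:4][S-:1].COC[C:5](c1ncco1)=[O:8]>>COC[C@:5]1(c2ncco2)[S:1][N:4]=[CH:2][O:8]1`, and how high is the barrier of this step?

The bonds to be made are C2-O8 and S1-C5. No bond has to break outright, but two existing bonds lose order: C2-N4 drops to a double bond and O8-C5 drops to a single bond.

The step drawn here, read from left to right, is a 1,3-dipolar cycloaddition of a nitrile sulfide to a carbonyl group.

Let us take the two molecules one at a time. The nitrile sulfide `[CH:2]#[N+:4][S-:1]` is a chain of three heavy atoms. Its carbon C2 carries one hydrogen and is triple-bonded to N4. N4 bears a positive formal charge and is singly bonded to S1, which bears a negative formal charge.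

The partner `COC[C:5](=[O:8])c1ncco1` is a ketone. Its carbonyl carbon C5 is double-bonded to O8 and carries two substituents. One is a methylene carbon bearing a methoxy group. The other is an oxazole ring of five atoms, among them one oxygen and one nitrogen, joined to C5 through the ring carbon that lies between those two heteroatoms. Neither substituent has a bond on the list of changes.

Now pair the ends. S1 attaches to the carbonyl carbon C5, while C2, at the other end of the chain, attaches to the carbonyl oxygen O8.

The product `COC[C@@:5]1(c2ncco2)[O:8][CH:2]=[N:4][S:1]1` holds a new five-membered ring made of C5, S1, N4, C2 and O8. C5 now bears S1, O8 and both substituents, and is drawn as a stereocentre. C2 bears its hydrogen and O8, and S1 and N4 carry no formal charge.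

Counted from the separated molecules: electronic energies, gas phase, geometries from B3LYP-D3(BJ)/def2-SVP throughout. This step's barrier reads 2.9 kcal/mol at B3LYP-D3(BJ)/def2-SVP and 6.5 kcal/mol at ωB97M-V/def2-TZVP, a move by +3.6 kcal/mol. The 42 steps of its class computed alike show +2.8 kcal/mol in the median for that change, eight of ten between +2.0 kcal/mol and +3.9 kcal/mol: this step lies inside that span. For a next step of this class computed alike: add the class's median to the barrier at B3LYP-D3(BJ)/def2-SVP and allow for 1.1 kcal/mol: in eight of ten or more of these steps the sum lay that near the barrier at ωB97M-V/def2-TZVP. This step's own sum, 5.7 kcal/mol, misses its barrier at ωB97M-V/def2-TZVP by 0.8 kcal/mol: within the allowance; without the median added the miss is 3.6 kcal/mol; this step is itself among the 42 steps counted.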